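`c1ccc([N+:6](=[CH2:7])[O-:8])cc1.C1C[CH:9]=[CH:3]1>>c1ccc([N:6]2[CH2:7][C@H:3]3CC[C@H:9]3[O:8]2)cc1`

`C=CC[N+:6](=[CH2:7])[O-:8].C1C[CH:9]=[CH:3]1>>C=CC[N:6]1[CH2:7][C@@H:3]2CC[C@@H:9]2[O:8]1`

Taken from left to right as drawn, each of the two reactions is a 1,3-dipolar cycloaddition of a nitrone to an alkene.

The single change between the two structures is the group on N6: a phenyl ring in the phenyl member, an allyl group in the allyl member. On the left-hand side of each reaction stands a nitrone, in which N6 carries a positive formal charge, a double bond to the methylene carbon C7 and a single bond to O8, which carries a negative formal charge. Beside it stands cyclobutene, whose ring double bond joins C3 and C9. On the right-hand side stands one neutral molecule with two fused rings: a five-membered ring of N6, C7, C3, C9 and O8, which shares the C3-C9 edge with the four-membered ring. The right-hand side has two bonds that the left-hand side has not: C7-C3 and O8-C9. C7-N6 drops to a single bond, and C3-C9 drops to a single bond. The changed group sits directly on N6, an atom whose bonds change: on the left on the positively charged nitrogen, on the right on the ring nitrogen between C7 and O8. In the allyl member, a methylene carbon separates the group's carbon-carbon double bond from N6.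

Lower means more negative or less positive, and a lower member is named only where the two differ by more than 1.0 kcal/mol; the reaction energies compared are electronic ones, for the gas phase; either member's reaction energy is a difference between the separate, relaxed molecules of the two sides: right-hand side less left-hand side; reactants and products keep the structures optimised at B3LYP-D3(BJ)/def2-SVP, at whichever level their energy is computed.

For the reaction energy at B3LYP-D3(BJ)/def2-SVP the calculation returns -45.5 kcal/mol for the phenyl member and -41.6 kcal/mol for the allyl member: the phenyl member is lower in reaction energy by 3.9 kcal/mol.

The phenyl member's reaction energy at ωB97M-V/def2-TZVP amounts to -47.0 kcal/mol, the allyl member's to -44.4 kcal/mol, so that the phenyl member lies 2.6 kcal/mol lower.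

Run the allyl member's reaction forwards and the phenyl member's backwards, on paper: the energy of that exchange is the allyl member's reaction energy less the phenyl member's.

On going from B3LYP-D3(BJ)/def2-SVP to ωB97M-V/def2-TZVP the reaction energy of the phenyl member shifts by -1.5 kcal/mol, the one of the allyl member by -2.8 kcal/mol; the difference reads +3.9 kcal/mol at B3LYP-D3(BJ)/def2-SVP and +2.6 kcal/mol at ωB97M-V/def2-TZVP and so changes by 1.3 kcal/mol.

In this class, where 534 pairs of 643 reactions are counted, signs aside, the median is 3.7 kcal/mol for a reaction energy's shift and 0.8 kcal/mol for a difference's change, and 1.6 kcal/mol bounds the change in eight pairs out of ten; ranking is possible at B3LYP-D3(BJ)/def2-SVP for 385 pairs: at ωB97M-V/def2-TZVP the ranking comes out the same in 341, opposite in 1, too close to call in 43; this pair was itself counted for the class.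

If a pair is a new one of this class, the difference at B3LYP-D3(BJ)/def2-SVP serves as the estimate at ωB97M-V/def2-TZVP, to within 1.6 kcal/mol eight times out of ten; the ranking is kept in 341 of 385 ranked pairs; for a single reaction energy the median shift is 3.7 kcal/mol: at least twice a difference's 0.8 kcal/mol; the accuracy of either level is not what these counts test.

In this pair the difference changes by 1.3 kcal/mol, within the rule's 1.6 kcal/mol; and the phenyl member keeps the lower reaction energy from B3LYP-D3(BJ)/def2-SVP to ωB97M-V/def2-TZVP.

How often such an estimate holds was counted on some computed cases of the class; for further cases it may hold less often.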